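Two reactions stand side by side, the first `COC1[CH2:10][N:3](C)[CH2:13]1>>COC1[CH-:10][N+:3](C)=[CH:13]1.[H][H]` and the second `C1[C@@H]2O[CH2:12][C@@H:9]2[O:4]1>>C1[C@@H]2O[C@H:12]([O:4]1)[CH2:9]2`. What do the drawings themselves say, ahead of any energy?

Take the first reaction. What goes in? One molecule, `COC1[CH2:10][N:3](C)[CH2:13]1`. It is a ring of four atoms: the nitrogen N3, the two methylene carbons C10 and C13 on either side of it, and a fourth carbon across the ring that bears a methoxy group. N3 carries a methyl group besides its two ring bonds. Which hydrogens take part? H10 is bonded to C10 and H13 is bonded to C13, one on each carbon next to the nitrogen. What has to change? C10-H10 breaks and C13-H13 breaks, and the two freed hydrogens join: H10-H13 forms. That makes two bonds that break and one bond that forms. What remains of the ring? It stays closed, with its methoxy group and its methyl group in place: `COC1[CH-:10][N+:3](C)=[CH:13]1`. N3-C13 rises to a double bond. The drawing puts a formal positive charge on N3 and a formal negative charge on C10, which keeps one hydrogen and takes on no new partner. The other product is dihydrogen, `[H][H]`, a molecule that was not there at the start.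

What must be fixed ahead of any barrier? The method, the medium and the point from which the climb is counted.

All barriers here stand at ωB97M-V/def2-TZVP on geometries from B3LYP-D3(BJ)/def2-SVP in the gas phase; each barrier is counted from the minimum at the reactant end of the path.

And where do the terms beyond the electronic energy come from?

The frequencies at B3LYP-D3(BJ)/def2-SVP give the zero-point and thermal terms; the temperature is 298.15 K.

How high, then, is the climb to the saddle point in each of the five kinds of energy?

For the first reaction, in kcal/mol: 81.9 in electronic energy, 75.7 with zero-point energy, 76.0 as an enthalpy, 75.5 as a free energy (harmonic, 1 atm), 75.5 as a free energy (low modes after Grimme, 1 M).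

Now the second reaction. What goes in? Again one molecule, `C1[C@@H]2O[CH2:12][C@@H:9]2[O:4]1`, built of carbon, hydrogen and oxygen alone. Two rings of four atoms share one carbon-carbon bond, and each ring holds one oxygen. C9 is one end of that shared bond; it is bonded to O4, the oxygen of one ring, and to C12, a methylene carbon of the other ring. C12 is bonded to the second ring oxygen and holds H12. What changes? C12-H12 breaks and C9-H12 forms: the hydrogen passes from C12 to its neighbour C9. O4-C9 breaks and O4-C12 forms: the oxygen passes the opposite way. Two bonds break and two bonds form, and the reacting atoms H12, C12, C9 and O4 form a ring of four atoms at the transition state. What is there at the end? Still one molecule, `C1[C@@H]2O[C@H:12]([O:4]1)[CH2:9]2`. C12 is now bonded to two oxygens and keeps one hydrogen, while C9 has become a methylene carbon with only carbon and hydrogen around it. The ring of four atoms that contains C12 and C9 is kept; the ring that contains O4 now counts five atoms. The drawing shows formal charges nowhere, and every atom stays in the skeleton.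

What does the same ladder of energies give here?

The second reaction's barrier in kcal/mol: electronic energy 81.0; with zero-point energy 75.7; enthalpy 75.9; free energy (harmonic, 1 atm) 75.3; free energy (low modes after Grimme, 1 M) 75.3.

Now the two side by side. On the count of molecules and on hydrogen, the first reaction's one reactant molecule ends as two molecules, the second reaction's stays one; in both a hydrogen is among the atoms whose bonds form or break. What else do the drawings share? Both start from one neutral, saturated molecule with a ring of four atoms that holds a heteroatom, and both break a carbon-hydrogen bond next to that heteroatom. The differences are many. In the first reaction hydrogen leaves the skeleton, two formal charges are drawn into the ring, and the ring atoms keep their ring neighbours. In the second reaction a ring oxygen changes its carbon partner, one ring changes its size, and nitrogen is absent altogether.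

What does zero-point energy do to each climb? In the calculation, zero-point energy shifts the first reaction's barrier by -6.2 kcal/mol and the second reaction's by -5.3 kcal/mol; 0.9 kcal/mol lies between the two steps, and the lower one is the first reaction's. And the step from enthalpy onward? Going from enthalpy to free energy (harmonic, 1 atm) moves the first reaction's barrier by -0.5 kcal/mol and the second's by -0.6 kcal/mol: about the same step in both. Are zero-point steps of this size common among reactions of the same kind? Set against its own class, the first reaction's zero-point step, -6.2 kcal/mol, lies below the first tenth of the 1,588 computed reactions in which one molecule ends as more: median -4.2 kcal/mol, first and last tenth -6.1 kcal/mol and -2.3 kcal/mol. Among the 5,363 computed reactions in which one molecule stays one the zero-point step has a median of -2.2 kcal/mol and its first and last tenth at -3.9 kcal/mol and -0.9 kcal/mol: the second reaction's, -5.3 kcal/mol, lies below the first. Does the choice of standard state touch either number?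

A move of the standard state from 1 atm to 1 M changes neither free-energy barrier: one species goes in and one saddle point comes out in each reaction.

Where does all this leave the two barriers relative to one another? Computed side by side, the first reaction's barrier less the second's is +0.9 kcal/mol in electronic energy and +0.2 kcal/mol in free energy (low modes after Grimme, 1 M): the gap moves by less than 1.0 kcal/mol. How often does such a pair order its zero-point steps this way? As in 73 of 100 pairs of this kind, the reaction whose molecule ends as more has the lower zero-point step.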